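Both compounds carry a nitroso group and a carbonyl group on the same carbon. In the methyl member, `C[C:5](=O)[CH:1](C)[N:9]=[O:3]`, C1 bears a methyl group, a hydrogen, the nitroso nitrogen N9 and the carbonyl carbon C5. The hydroxy member, `C[CH:1]([N:9]=[O:3])[C:5](=O)O`, is built the same way. The one thing that differs is the group on C5: a methyl group in one case, a hydroxy group in the other. That group sits directly on a reacting atom.

The drawn change is a shift of the carbonyl group. C1-C5 breaks and C5-N9 forms. In the products, `C[C:5](=O)/[N+:9]([O-:3])=[CH:1]/C` and `C/[CH:1]=[N+:9](\[O-:3])[C:5](=O)O`, C1 is drawn doubly bonded to N9, N9-O3 has dropped to a single bond, N9 carries a formal positive charge and O3 a formal negative one. At the saddle point the three atoms C1, C5 and N9 make up a ring of three.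

What would a chemist say from the drawings alone? The forecaster reasoned that the nitrogen lone pair adds to C5 in the bridged arrangement. It reasoned that the barrier should then hang on how readily C5 accepts a nucleophile. The forecaster argued that the hydroxy oxygen feeds lone-pair density into the carbonyl group and should leave C5 reluctant to be attacked. The methyl group was thought to donate only weakly, and the ketone carbon would then take the nitrogen with less trouble. The forecaster also thought that the acid would give up some of its own stabilisation at the saddle point. The C1 side was expected to count the same in both. It therefore expected the methyl member to have the lower barrier, by a clear but limited margin.

Now the energies, with one convention: unless something else is named, an energy here is an electronic energy at B3LYP-D3/TZVP in the gas phase, and a barrier is counted from the reactant as the data set optimised it on its own. The energies are the RGD1 data set's own, at B3LYP-D3/TZVP; the set assigned each saddle point to its reaction with a trained classifier and reports no path followed from any of them at a DFT level; bond orders and charges are ours, at B3LYP-D3(BJ)/def2-SVP on the data set's geometries.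

The calculation gives the answer on the two barriers: the blind forecast that the methyl member would have the lower barrier holds: the barrier in electronic energy at B3LYP-D3/TZVP in the gas phase (above the reactant as the data set optimised it on its own) for the hydroxy member, 40.0 kcal/mol, is higher than that for the methyl member, 28.6 kcal/mol. Side by side, the barrier in electronic energy at B3LYP-D3/TZVP in the gas phase (above the reactant as the data set optimised it on its own) of the hydroxy member lies 11.4 kcal/mol above that of the methyl member. On the size of that gap: the blind forecast of 3.0 kcal/mol for the gap by which the methyl member would lie below the other, both barriers taken in electronic energy at B3LYP-D3/TZVP in the gas phase (above the reactant as the data set optimised it on its own), came out 8.4 kcal/mol too small.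

Next come the two saddle points themselves. For what follows, charges are IAO charges and bond orders are Wiberg bond orders in the IAO basis, at B3LYP-D3(BJ)/def2-SVP on the data set's geometries. The changed group stands on C5, and the charge there is the thing to look at: the charge on C5 at the transition state of the methyl member, 0.40 e, is more negative than that at the transition state of the hydroxy member, 0.54 e. For the other quantities the calculation finds that the two members are about the same in the mean share of their change in bond order that the two forming and breaking bonds have made, the charge on N9, the charge on C1 and the synchronicity, all at the transition state. On where each saddle point lies between its two sides, the transition state is central in both members.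

What remains is the product side, where the calculation finds that the reaction energy in electronic energy at B3LYP-D3/TZVP in the gas phase (between the molecules of the two sides, each as the data set optimised it on its own) for the methyl member, -11.9 kcal/mol, is higher than that for the hydroxy member, -13.2 kcal/mol.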